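The groups at the reacting atoms can be read straight off the drawing: `CC(C)C[C:10]([C:1](C)=[O:2])=[C:4]=[O:3].CO[C:8]#[CH:9]>>CO[c:8]1[c:4](=[O:3])[c:10](CC(C)C)[c:1](C)[o:2][cH:9]1`. As drawn, from left to right, this step is a [4+2] cycloaddition of an alpha-oxoketene with an alkyne to a 4H-pyran-4-one.

In `CC(C)C[C:10]([C:1](C)=[O:2])=[C:4]=[O:3]`, two adjacent double bonds run from C10 through C4 to O3. C10 carries two groups: an isobutyl group and an acetyl group. The carbonyl carbon of that acetyl group is C1, its oxygen is O2, and C1 also carries a methyl group. C4 carries only C10 and O3. Reading along the chain, O2 is double-bonded to C1, C1 is singly bonded to C10, and C10 is double-bonded to C4. O2 and C4 are the two ends of this four-atom stretch.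

In `CO[C:8]#[CH:9]`, a triple bond joins C8 and C9. C8 carries a methoxy group through its oxygen, and C9 carries one hydrogen.

Two bonds form, and none of the drawn bonds breaks. O2-C9 forms between the acetyl oxygen and the hydrogen-bearing alkyne carbon. C4-C8 forms between the ketene carbon that holds O3 and the methoxy-bearing alkyne carbon. In the same step, O2-C1 drops to a single bond, C1-C10 rises to a double bond, C10-C4 drops to a single bond, and C9-C8 drops to a double bond.

What is new in `CO[c:8]1[cH:9][o:2][c:1](C)[c:10](CC(C)C)[c:4]1=[O:3]` is a six-membered ring with O2 as its ring oxygen and C4 as its carbonyl carbon. The methoxy group on C8 now stands beside that carbonyl, and the hydrogen on C9 stands next to the ring oxygen, with the methyl group on C1 and the isobutyl group on C10.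

Barriers from the separated molecules, in electronic energy, in the gas phase, on geometries optimised at B3LYP-D3(BJ)/def2-SVP. Between M06-2X/def2-TZVP and ωB97M-V/def2-TZVP this step's barrier moves by -2.3 kcal/mol: from 29.6 kcal/mol to 27.3 kcal/mol. Eight of ten of the 47 steps of its class computed alike show a move between -1.6 kcal/mol and -0.2 kcal/mol, with a median of -0.8 kcal/mol: this step lies under the lower end of that span. Add the class's median to a barrier at M06-2X/def2-TZVP: in eight of ten or more of these steps the sum lay within 0.8 kcal/mol of the barrier at ωB97M-V/def2-TZVP; on a next step of the class allow for as much. This step's own sum, 28.8 kcal/mol, misses its barrier at ωB97M-V/def2-TZVP by 1.5 kcal/mol: more than the allowance.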